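Can you walk me through what changes in these two reactions and how their computed numbers line up?

Draw them out: `[H]/N=[C:3](/C)[O:2]C.N[CH:12]=[O:11]>>[H]/N=[C:3](/C)[O:11][CH:12](N)[O:2]C` is the first reaction, and `C/C(N)=C(/C)[N:1]=[C:7]=O.[H][H]>>C/C(N)=C(/C)[NH:1][CH:7]=O` is the second reaction. A good habit with any drawing is to compare the two sides of the arrow atom by atom. Count the neighbours of each labelled atom on the left, then count them again on the right, and the changing bonds will name themselves.

Take the first reaction. Going in are `[H]/N=[C:3](/C)[O:2]C` and `N[CH:12]=[O:11]`. The molecule drawn on the left has one carbon, C3, with three groups on it: a methyl group, a methoxy group whose oxygen is O2, and a nitrogen that bears a hydrogen and is joined to C3 by a double bond. Its partner is formamide: the carbon C12 carries an amino group and a hydrogen, and it is double-bonded to the oxygen O11.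

Now do the count. C3 starts with O2 as a neighbour and ends with O11. C12 starts with O11 and ends with both O11 and O2. The methoxy group has moved from one carbon to the other, and read as bonds that gives four changes. O2-C12 forms. C3-O11 forms as well. C3-O2 breaks. C12-O11 drops to a single bond. The atoms C3, O2, C12 and O11 are the reacting atoms, and at the transition state they form a ring of four atoms. What stands at the end that was absent at the start is C12 with four single bonds, to the amino nitrogen, its hydrogen, O11 and O2. The oxygen O11 now links C3 to C12. The methyl group on C3 and the double bond from C3 to its nitrogen stand the same on both sides of the arrow, and the amino group stays on C12.

Each barrier is counted from the separated molecules; all stand at ωB97M-V/def2-TZVP on geometries from B3LYP-D3(BJ)/def2-SVP in the gas phase. A frequency calculation at B3LYP-D3(BJ)/def2-SVP gives the zero-point and thermal terms; the temperature is 298.15 K. For the first reaction, in kcal/mol: 56.4 in electronic energy, 56.2 with zero-point energy, 55.7 as an enthalpy, 68.2 as a free energy (harmonic, 1 atm), 66.6 as a free energy (low modes after Grimme, 1 M).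

Turn now to the second reaction and use the same habit. It takes `C/C(N)=C(/C)[N:1]=[C:7]=O` and `[H][H]`. The organic molecule has a carbon-carbon double bond. One carbon of that bond carries a methyl group and an amino group, and the other carries a methyl group and the nitrogen N1. N1 is double-bonded to C7, and C7 is double-bonded to an oxygen. That end of the molecule is an isocyanate group. The partner is the hydrogen molecule, with Ha and Hb joined to each other.

Count the neighbours again. N1 starts with C7 and the carbon of the double bond, and it ends with those two and Ha. C7 starts with N1 and its oxygen, and it ends with those two and Hb. The hydrogen molecule has been split across N1 and C7. N1-Ha forms. C7-Hb forms as well. Ha-Hb breaks. N1-C7 drops to a single bond. The reacting atoms here are N1, C7, Ha and Hb, and at the transition state they form a ring of four atoms. At the end the nitrogen carries a hydrogen and the carbon C7 carries a hydrogen and its double-bonded oxygen, which gives an amide group in place of the isocyanate group. The carbon-carbon double bond, the two methyl groups and the amino group stand unchanged on both sides of the arrow.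

From electronic energy to free energy, the second reaction's barrier in kcal/mol reads 59.2 (electronic energy), 61.1 (zero-point energy added), 59.1 (enthalpy), 68.7 (free energy, harmonic, 1 atm), 66.5 (free energy, low modes after Grimme, 1 M).

Moving the standard state from 1 atm to 1 M lowers both free-energy barriers by 1.9 kcal/mol at 298.15 K (RT ln 24.46): in each reaction two molecules become one saddle point. The low modes' treatment after Grimme moves the first reaction's barrier by +0.3 and the second's by -0.3 kcal/mol in the last step, apart from the standard state.

Lay the two drawings next to each other. In both, two bonds form, one bond breaks, and a fourth bond drops to a single bond. In both, the reacting atoms form a ring of four atoms at the transition state, and each drawing carries an amino group that stays outside the changing bonds. The atoms in the two rings differ. The first reaction moves a methoxy group from one carbon to another, and its reacting atoms are carbons and oxygens. The second reaction splits the hydrogen molecule across a nitrogen and a carbon, and two of its reacting atoms are hydrogens. Looking at the atoms at the changing bonds, one or more of the bonds that form or break in the second reaction end at a hydrogen atom, in the first reaction none does; both start from two molecules and end as one; the two are paired because their electronic barriers lie within 5.0 kcal/mol, their heavy atoms within three, they share no molecule and are not of one class. The second reaction's barrier is the higher by 2.8 kcal/mol in electronic energy; in free energy (low modes after Grimme, 1 M) no more than 1.0 kcal/mol lies between the two. Step by step, the first reaction's barrier less the second's changes by -2.1 with zero-point energy, by +1.5 on the way to enthalpy, by +2.9 on the way to free energy and by +0.6 kcal/mol in the last step: together +2.9 kcal/mol, from -2.8 kcal/mol in electronic energy to +0.1 kcal/mol in free energy (low modes after Grimme, 1 M); a plus raises the first reaction's barrier against the second's. The largest of the four parts is that of the step to free energy; that step leads in 42 of every 100 pairs of this kind (a hydrogen at the changing bonds in one reaction alone; both from two molecules to one) chosen as this one is, computed alike, in which one step leads at all; what the step to free energy gives, zero-point energy takes back in part. Going from enthalpy to free energy (harmonic, 1 atm) moves the first reaction's barrier by +12.5 and the second reaction's by +9.6 kcal/mol: the first reaction's step is the higher by 2.9 kcal/mol. The first reaction: translation +10.7, rotation +5.5, vibrations -3.7 kcal/mol: together the step of +12.5 kcal/mol from enthalpy to free energy (harmonic, 1 atm). The second reaction's step from enthalpy to free energy (harmonic, 1 atm), +9.6 kcal/mol, by its parts: +8.4 from translation, +1.0 from rotation, +0.2 kcal/mol from vibrations. The gap between the two steps comes from the motion of whole molecules (translation and rotation), 6.8 kcal/mol; 3.9 kcal/mol of it is taken back by the vibrations; in 82 of 100 pairs of this kind in which this step leads the larger of the two differences comes from the motion of whole molecules. In this pair the two zero-point steps stand the other way round; in 67 of 100 pairs of this kind the zero-point step is the lower where a hydrogen is among the atoms whose bonds form or break; this share is counted over all pairs of the kind, and asks only which zero-point step is the lower.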